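`C[C:8](N)=[C:6](C)C.C[C:2](N)=[O:5]`

On one partner a carbon-carbon double bond joins C8, which carries an amino group and a methyl group, to C6, which carries two methyl groups. On the other partner, C2 carries a methyl group and an amino group and is double-bonded to O5. The step as drawn is `C[C:8](N)=[C:6](C)C.C[C:2](N)=[O:5]>>C[C:2]1(N)[O:5][C:6](C)(C)[C:8]1(C)N`. Two bonds form, C2-C8 and O5-C6, and each of C8-C6 and C2-O5 drops to a single bond. The product holds a four-membered ring of C2, O5, C6 and C8. At the saddle point the reacting atoms form a ring of four atoms. The saddle point and the minima on both sides were optimised at B3LYP-D3(BJ)/def2-SVP in the gas phase, and every other level here is a single point on those geometries. How high is the barrier of this step? How far does the number differ from level to level, and what does the dispersion term contribute? In what follows, energies are given in electronic energy at B3LYP-D3(BJ)/def2-SVP in the gas phase, unless something else is named, and a barrier is counted from the separated molecules. The calculation gives a barrier of 57.8 kcal/mol in electronic energy above the separated molecules at B3LYP-D3(BJ)/def2-SVP in the gas phase. The first single point keeps the basis set and omits the dispersion term. It yields a barrier of 67.2 kcal/mol in electronic energy above the separated molecules at B3LYP/def2-SVP//B3LYP-D3(BJ)/def2-SVP in the gas phase. The second single point has another functional and another basis set. Its result is a barrier of 60.4 kcal/mol in electronic energy above the separated molecules at ωB97M-V/def2-TZVP//B3LYP-D3(BJ)/def2-SVP in the gas phase. The shifts come next, in the same order of levels. At B3LYP-D3(BJ)/def2-SVP, in electronic energy, the D3(BJ) dispersion term lowers the barrier, counted from the separated molecules, by 9.4 kcal/mol. Set against B3LYP-D3(BJ)/def2-SVP, ωB97M-V/def2-TZVP//B3LYP-D3(BJ)/def2-SVP raises the barrier, counted from the separated molecules, by 2.6 kcal/mol, both in electronic energy in the gas phase.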